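Take the structures as drawn, `Br[c:2]1[n:8][n:7][cH:10][n:9][n:4]1.C[C:3]#[CH:6]>>C[C:3]1=[CH:6][C@H:10]2[N:7]=[N:8][C@:2]1(Br)[N:4]=[N:9]2`, and look at what sits on the reacting atoms. In the six-membered ring, C2 carries a bromine and C10 a hydrogen. Between these two carbons run two nitrogen pairs: N8 and N7 on one side, N4 and N9 on the other. In the alkyne, C3 carries the methyl group and C6 a hydrogen. You can read the new connections straight off the drawing: C2-C3 forms and C10-C6 forms. The drawn product has double bonds at N4-N9, N8-N7 and C3-C6.

As drawn, from left to right, this step is a Diels-Alder reaction of an azine with an alkyne.

What would you expect from these structures alone? The forecaster reasoned that the bromine and the four ring nitrogens would leave the ring poor in electrons. It reasoned that C6 was the more nucleophilic end of the alkyne and that C10 was the open end of the ring. It expected C10-C6 to change before C2-C3, the bond between the two substituted carbons. The forecaster judged that no zwitterion or diradical would be well stabilized, so it expected one stage with one transition state. The forecaster reasoned that a simple alkyne would react without great speed, and it expected a moderate barrier. It thought that the strong release of energy would pull the transition state toward the reactants, but it judged that bringing both ends within bonding reach would leave it central.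

Now turn to the calculation: the setting, unless another is named: electronic energy, B3LYP-D3(BJ)/def2-SVP, the gas phase, with a barrier measured from the complex of the two partners. The charges are IAO charges and the bond orders are of Wiberg's kind, in the IAO basis. Keep your eye on C2-C3 and C10-C6. 2% of the way along the stretch of the path in which the bonds change, the electronic energy at B3LYP-D3(BJ)/def2-SVP in the gas phase lies 10.2 kcal/mol above the complex of the two partners; C2-C3 measures 2.80 Å (bond order 0.04), C10-C6 measures 2.48 Å (0.08).

Where does the transition state lie? The transition state lies at 38% of the stretch of the path in which the bonds change. And how do C2-C3 and C10-C6 stand at that point? 38% of the way along the stretch of the path in which the bonds change, the electronic energy at B3LYP-D3(BJ)/def2-SVP in the gas phase lies 20.3 kcal/mol above the complex of the two partners; C2-C3 measures 2.44 Å (bond order 0.22), C10-C6 measures 2.01 Å (0.41). On the position of this saddle point, the blind forecast that the transition state would be central does not hold: judged by how far the bond changes have come at the transition state, 31% on average (under 40% early, over 60% late), the transition state is early; the per cent of the stretch says where it lies on the way, which is another measure.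

Do the two bonds change together or one after the other? C10-C6 reaches half of its change at 44% of the stretch of the path in which the bonds change, and C2-C3 reaches half of its change at 62% of that stretch. As for the sequence, the blind forecast that C10-C6 would change before C2-C3 along the path holds: along the path C2-C3 lags behind C10-C6. The forecast that the path would run in one stage holds: the path runs in one stage.

How high is the climb? The calculation arrives at a barrier that comes to 23.2 kcal/mol in electronic energy above the complex of the two partners at ωB97M-V/def2-TZVP//B3LYP-D3(BJ)/def2-SVP in the gas phase. Beside it stands a barrier that comes to 20.3 kcal/mol in electronic energy above the complex of the two partners at B3LYP-D3(BJ)/def2-SVP in the gas phase. The blind forecast of 21.0 kcal/mol for the barrier in electronic energy above the complex of the two partners at B3LYP-D3(BJ)/def2-SVP in the gas phase was 0.7 kcal/mol too high, which counts as a hit.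

Come back once more to C2-C3 and C10-C6. 96% of the way along the stretch of the path in which the bonds change, the electronic energy at B3LYP-D3(BJ)/def2-SVP in the gas phase lies 25.6 kcal/mol below the complex of the two partners; C2-C3 measures 1.66 Å (bond order 0.91), C10-C6 measures 1.52 Å (0.99). At 96% of that stretch the path is not yet at its end: the energy there lies 7.2 kcal/mol above the minimum at the product end of the path. The calculation finds a reaction energy of -32.8 kcal/mol in electronic energy between the minima at the two ends of the path at B3LYP-D3(BJ)/def2-SVP in the gas phase.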